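A four-membered ring that wants to open: that is what the forecaster thought on seeing the structures. I keep that thought and go to the drawing myself.

The reactant is `[H]/N=C(/C)[C:3]1(C)[N:8]=[CH:2][C:1]1(C)C`. I count the ring: C1, C2, N8, C3. Four atoms. C2 and N8 share a double bond. C1 carries two methyl groups. C3 carries a methyl group and an exocyclic imine group. The product is `[H]/N=C(C)\[C:3](C)=[N:8]/[CH:2]=[C:1](C)C`. It is one molecule, an open chain. I compare the two drawings. C3-C1 breaks. C1-C2 rises to a double bond. C2-N8 drops to a single bond. C3-N8 rises to a double bond. Four reacting atoms, one ring at the saddle point. Good. I commit to that.

Now the forecaster's reasoning toward a barrier. The forecaster reasoned that the breaking bond joins two carbons without hydrogen and should therefore be weak. It reasoned that the imine group on C3 could spread out the developing pi character at that carbon. The forecaster thought that a ring nitrogen would make the opening easier than in an all-carbon ring. From these reasons it expected a barrier of middling height.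

Next, the length. The forecaster pictured the breaking bond at the saddle point as stretched but not separated. It expected a distance lying between a normal single bond and a non-bonded contact.

Next, the position. The forecaster expected the conjugated open chain to lie well below the ring in energy. It weighed that against the spreading pi system, and its guess for the transition state was central.

Now I ask what the calculation says. I take geometry before energy. For the breaking bond the calculation gives C3-C1 measuring 2.18 Å at the transition state. Before any bond order I fix my terms: by bond order is meant the Wiberg bond order in the IAO basis, by charge the IAO charge, at B3LYP-D3(BJ)/def2-SVP on the data set's geometries. For the same bond the calculation gives a bond order of 0.48 for C3-C1 at the transition state. On how far it has come: C3-C1 has made 51% of its change in bond order. The other three ring bonds come next. The calculation gives a bond order of 1.22 for C1-C2 and a bond order of 1.23 for C3-N8. For the ring imine bond it gives a bond order of 1.66 for C2-N8. I look at the two carbons that part. The calculation gives a charge of 0.01 e on C1 and a charge of 0.13 e on C3.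

Now I need energies, and a convention for them: the level is B3LYP-D3/TZVP in the gas phase and the energies are given in electronic energy, unless something else is named; a barrier is counted from the reactant as the data set optimised it on its own. The energies are the RGD1 data set's own, at B3LYP-D3/TZVP; the set assigned the saddle point to this reaction with a trained classifier and reports no path followed from it at a DFT level; bond orders and charges are ours, at B3LYP-D3(BJ)/def2-SVP on the data set's geometries. The data set lists this step in the opposite direction: the side told here as the reactant is the one that it lists as the product, and the barrier told here is counted from the data set's own energies of the saddle point and of that side.

How high is the climb? The calculation gives a 28.0 kcal/mol barrier in electronic energy at B3LYP-D3/TZVP in the gas phase (above the reactant as the data set optimised it on its own). Where does the open chain lie? The calculation gives a reaction energy of -13.8 kcal/mol in electronic energy at B3LYP-D3/TZVP in the gas phase (between the molecules of the two sides, each as the data set optimised it on its own). And the way back? For ring closure the calculation gives a 41.8 kcal/mol reverse barrier in electronic energy at B3LYP-D3/TZVP in the gas phase (above the product as the data set optimised it on its own).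

I go through the verdicts one at a time. On the height of the barrier: the blind forecast of 25.0 kcal/mol for the barrier in electronic energy at B3LYP-D3/TZVP in the gas phase (above the reactant as the data set optimised it on its own) came out 3.0 kcal/mol too low. On the breaking bond: the blind forecast of 2.12 Å for C3-C1 at the transition state came out 0.06 Å too short, which counts as a hit. On the place of the saddle point between the two sides: the blind forecast that the transition state would be central holds: this is a central transition state.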